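The diene `[CH2:2]=[CH:3][C:4](=[CH2:1])Br` carries a bromine atom on C4, an inner carbon of its four-carbon chain; the two ends, C1 and C2, are unsubstituted methylene groups, and C3 bears one hydrogen. The alkene `CO/[CH:7]=[CH:8]/[N+](=O)[O-]` has a methoxy group on C7 and a nitro group on C8, placed on opposite sides of the C8-C7 double bond. With labels, the step is `Br[C:4]([CH:3]=[CH2:2])=[CH2:1].CO/[CH:7]=[CH:8]/[N+](=O)[O-]>>CO[C@@H:7]1[CH2:1][C:4](Br)=[CH:3][CH2:2][C@H:8]1[N+](=O)[O-]`.

The product `CO[C@@H:7]1[CH2:1][C:4](Br)=[CH:3][CH2:2][C@H:8]1[N+](=O)[O-]` tells which bonds must change. C2-C8 forms and C1-C7 forms, so a cyclohexene closes. C2-C3, C4-C1 and C8-C7 each drop to a single bond, while C3-C4 rises to a double bond. In the ring as drawn, the methoxy-bearing C7 is joined to C1, the methylene carbon next to the brominated C4, and the nitro-bearing C8 is joined to C2. At the saddle point the reacting atoms form a ring of six atoms, and the approach is exo.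

The saddle point and the minima on both sides were optimised at B3LYP-D3(BJ)/def2-SVP in the gas phase; each of the other levels is a single point on those structures. How high is the barrier, and by how much does the number differ when the level is exchanged? For the energies, barriers are counted from the separated molecules; unless something else is named they are given in electronic energy, in the gas phase, at B3LYP-D3(BJ)/def2-SVP.

The shifts come before the barriers, beginning with the same functional in the other basis set: in electronic energy in the gas phase, the change from B3LYP-D3(BJ)/def2-SVP to B3LYP-D3(BJ)/def2-TZVP//B3LYP-D3(BJ)/def2-SVP raises the barrier, counted from the separated molecules, by 4.6 kcal/mol. With the basis set of the geometry kept and the functional exchanged, in electronic energy in the gas phase, the change from B3LYP-D3(BJ)/def2-SVP to PBE0-D3(BJ)/def2-SVP//B3LYP-D3(BJ)/def2-SVP lowers the barrier, counted from the separated molecules, by 2.0 kcal/mol. For the next functional in that basis set, in electronic energy in the gas phase, the change from B3LYP-D3(BJ)/def2-SVP to ωB97X-D/def2-SVP//B3LYP-D3(BJ)/def2-SVP raises the barrier, counted from the separated molecules, by 3.9 kcal/mol. For the remaining level, in electronic energy in the gas phase, the change from B3LYP-D3(BJ)/def2-SVP to ωB97M-V/def2-TZVP//B3LYP-D3(BJ)/def2-SVP raises the barrier, counted from the separated molecules, by 7.0 kcal/mol.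

Now the barriers themselves, in the same order of levels. At the geometry's own level the calculation gives a 15.1 kcal/mol barrier in electronic energy above the separated molecules at B3LYP-D3(BJ)/def2-SVP in the gas phase. The single point that comes next yields a 19.7 kcal/mol barrier in electronic energy above the separated molecules at B3LYP-D3(BJ)/def2-TZVP//B3LYP-D3(BJ)/def2-SVP in the gas phase. Then comes a 13.1 kcal/mol barrier in electronic energy above the separated molecules at PBE0-D3(BJ)/def2-SVP//B3LYP-D3(BJ)/def2-SVP in the gas phase. The fourth value is an 18.9 kcal/mol barrier in electronic energy above the separated molecules at ωB97X-D/def2-SVP//B3LYP-D3(BJ)/def2-SVP in the gas phase. The list of barriers closes with a 22.1 kcal/mol barrier in electronic energy above the separated molecules at ωB97M-V/def2-TZVP//B3LYP-D3(BJ)/def2-SVP in the gas phase.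

What does the step release between the two sides? The optimised structures lead to a reaction energy in electronic energy between the separate, relaxed molecules of the two sides at B3LYP-D3(BJ)/def2-SVP in the gas phase that comes to -43.7 kcal/mol. The second level has a reaction energy in electronic energy between the separate, relaxed molecules of the two sides at B3LYP-D3(BJ)/def2-TZVP//B3LYP-D3(BJ)/def2-SVP in the gas phase that comes to -36.4 kcal/mol. Next stands a reaction energy in electronic energy between the separate, relaxed molecules of the two sides at PBE0-D3(BJ)/def2-SVP//B3LYP-D3(BJ)/def2-SVP in the gas phase that comes to -53.2 kcal/mol. After it the computed result is a reaction energy in electronic energy between the separate, relaxed molecules of the two sides at ωB97X-D/def2-SVP//B3LYP-D3(BJ)/def2-SVP in the gas phase that comes to -51.5 kcal/mol. The series ends with a reaction energy in electronic energy between the separate, relaxed molecules of the two sides at ωB97M-V/def2-TZVP//B3LYP-D3(BJ)/def2-SVP in the gas phase that comes to -46.1 kcal/mol.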